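How high is the climb for this silicon and fluorine compound to shift its bonds, and how do those bonds change on the way?

Take the drawing, `C[Si](C)(C)[C@@H:7]([CH2:2][CH:4]=[CH2:5])[C:8](F)=[CH2:6]>>C[Si](C)(C)/[CH:7]=[C:8](/F)[CH2:6][CH2:5][CH:4]=[CH2:2]`, and begin with the groups on the reacting atoms. C7 carries the trimethylsilyl group and one hydrogen. Its neighbour C8 carries the fluorine and is doubly bonded to the methylene end C6. On its other side C7 is bonded to C2, a methylene carbon, and C2 is bonded to C4, which is doubly bonded to the methylene end C5. So the six carbons C5, C4, C2, C7, C8 and C6 form one chain.

Reading across the arrow, C5-C6 forms and C2-C7 breaks. C4-C2 rises to a double bond and C7-C8 rises to a double bond, while C5-C4 drops to a single bond and C8-C6 drops to a single bond. In the product the silicon and the fluorine sit at the two ends of C7-C8. The step drawn here, read from left to right, is a Cope rearrangement. At the transition state the reacting atoms form a ring of six atoms, laid out as a boat.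

What should one expect from the structures alone? The forecaster reasoned that the silicon on C7 would stabilize a radical-like center there and loosen C2-C7. The cleavage of C2-C7 should then run somewhat ahead of the closing of C5-C6. The forecaster judged that the step would be mildly exothermic and that the transition state would therefore be central. That loosening was thought to be a small disturbance, so the path should run in one stage with no intermediate. As for the height, the forecaster argued that the silicon and the exothermicity would take some energy off the boat barrier of the unsubstituted parent.

Now follow the path from the reactant end. Here the level is B3LYP-D3(BJ)/def2-SVP in the gas phase, energies are told in electronic energy and a barrier is measured from the minimum at the reactant end of the path, save where something else is named. For the bonds, the bond orders are of Wiberg's kind, in the IAO basis and the charges are IAO charges.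

Look at C5-C6 and C2-C7 on the climb. 4% into the stretch of the path in which the bonds change, the electronic energy at B3LYP-D3(BJ)/def2-SVP in the gas phase stands at 16.7 kcal/mol above the minimum at the reactant end of the path; C5-C6 is 2.69 Å long (bond order 0.03), C2-C7 is 1.65 Å long (0.90).

Where does the transition state lie? The transition state is reached at 52% of the stretch of the path in which the bonds change. The blind forecast that the transition state would be central holds: judged by how far the bond changes have come at the transition state, 49% on average (under 40% early, over 60% late), the transition state is central; the per cent of the stretch says where it lies on the way, which is another measure.

Now C5-C6 and C2-C7 at that saddle. 52% into the stretch of the path in which the bonds change, the electronic energy at B3LYP-D3(BJ)/def2-SVP in the gas phase stands at 36.2 kcal/mol above the minimum at the reactant end of the path; C5-C6 is 2.20 Å long (bond order 0.40), C2-C7 is 2.20 Å long (0.41).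

In the calculation, the climb to this saddle comes out as a barrier of 42.4 kcal/mol at ωB97M-V/def2-TZVP//B3LYP-D3(BJ)/def2-SVP in the gas phase, in electronic energy, above the minimum at the reactant end of the path. Beside it stands a barrier of 36.2 kcal/mol at B3LYP-D3(BJ)/def2-SVP in the gas phase, in electronic energy, above the minimum at the reactant end of the path. The blind forecast of 38.0 kcal/mol for the barrier in electronic energy above the minimum at the reactant end of the path at B3LYP-D3(BJ)/def2-SVP in the gas phase came out 1.8 kcal/mol too high, which counts as a hit.

Do C2-C7 and C5-C6 change together or one after the other? C5-C6 has made half of its change by 57% of the stretch of the path in which the bonds change, and C2-C7 has made half of its change by 46% of that stretch. The blind forecast that C2-C7 would change before C5-C6 along the path has the numbers leaning for it: they put C2-C7 ahead, though not by enough on every measure for a firm call.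

And the number of stages? The forecast that the path would run in one stage holds: along the path the bonds change in one stage.

Finally, at 52% of the stretch of the path in which the bonds change, the path is not yet at its end: the energy there lies 37.7 kcal/mol above the minimum at the product end of the path. The calculation gives the step a -1.5 kcal/mol reaction energy at B3LYP-D3(BJ)/def2-SVP in the gas phase, in electronic energy, between the minima at the two ends of the path.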